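The step `C=[C:9](C[C:7](C)=[O:5])[C:4](N)=O>>C=[C:9]1C[C@@:7]1(C)[O:5][C:4](N)=O` starts from a molecule with two carbonyl groups: C4 is the carbon of a primary amide group and bears the amino group, and C7 is a ketone carbon that bears a methyl group. In this step a carbon-carbon bond forms, a carbon-oxygen bond forms, a carbon-carbon bond breaks and a carbon-oxygen double bond becomes a single bond; the steps of its class, steps that start from one molecule, taken from two public data sets and computed anew, all share this pattern of bonds between the same elements. In the steps of one class the same bonds change and the same ones share an atom; the members have at most 10 non-hydrogen atoms.

C9 stands next to C4 and is an alkene carbon with a terminal methylene group on its double bond. A single methylene bridge links C9 to C7, and the reactant is an unsaturated amide with a side chain that ends in a methyl ketone. The bond C4-C9 breaks, and C4 binds the ketone oxygen O5 in the new bond C4-O5. The new bond C7-C9 closes across the methylene bridge, and C7-O5 drops to a single bond. At the saddle point the reacting atoms C4, O5, C7 and C9 form a ring of four atoms. The product is a carbamate with a new three-membered carbon ring, made up of C7, C9 and the bridging methylene carbon. In it C7 is a stereocentre bearing the methyl group and O5, C9 bears the exocyclic methylene group, and C4 bears the amino group, its carbonyl oxygen and O5.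

Gas phase, electronic energies, barriers from the minimum at the reactant end of the path; the geometries come from B3LYP-D3(BJ)/def2-SVP. Between M06-2X/def2-TZVP and ωB97M-V/def2-TZVP this step's barrier moves by +1.3 kcal/mol: from 91.4 kcal/mol to 92.7 kcal/mol. That move has a median of +0.6 kcal/mol in its class (119 steps computed alike) and runs from -1.3 kcal/mol to +2.0 kcal/mol in eight of ten: this step lies inside that span. Here the allowance outweighs the class's median move, +0.6 kcal/mol; take the barrier at M06-2X/def2-TZVP of a next step computed alike and add the median of its class; the barrier at ωB97M-V/def2-TZVP should lie within 1.9 kcal/mol of that: of the steps counted, eight of ten or more bear that out. This step itself: 91.4 kcal/mol at M06-2X/def2-TZVP against 92.7 kcal/mol at ωB97M-V/def2-TZVP, 1.3 kcal/mol apart; with the median added 92.0 kcal/mol, 0.7 kcal/mol apart: within the allowance. This step belongs to the 119 steps counted.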